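The bonds to be made and broken can be read from the labelled atoms of the reaction `CC(=O)/[CH:5]=[N+:2](/C)[CH2-:1].N#C/[CH:9]=[CH:3]\C#N>>CC(=O)[C@H:5]1[N:2](C)[CH2:1][C@@H:3](C#N)[C@H:9]1C#N`. The step drawn here, read from left to right, is a 1,3-dipolar cycloaddition of an azomethine ylide to an alkene. Two bonds have to be made, C5-C9 and C1-C3, and no bond has to be broken outright. C9-C3 and N2-C5 each drop to a single bond. C1-N2 is drawn as a single bond on both sides of the arrow. The ylide `CC(=O)/[CH:5]=[N+:2](/C)[CH2-:1]` supplies the three-atom unit C1, N2 and C5. C1 is a methylene end that carries the formal negative charge. N2 carries the formal positive charge, a methyl group and a double bond to C5. C5 bears one hydrogen and an acetyl group, whose carbonyl carbon is joined directly to it. The alkene `N#C/[CH:9]=[CH:3]\C#N` supplies the two-atom unit C3 and C9. Each of these carbons bears one hydrogen and one cyano group, and the two cyano groups stand cis across the double bond as drawn. The two ends of the alkene carry the same groups, whereas the two ends of the ylide differ: C1 bears two hydrogens, C5 a hydrogen and the acetyl group. C5-C9 joins the acetyl-bearing carbon to one cyano-bearing carbon, and C1-C3 joins the methylene end to the other. The product `CC(=O)[C@@H:5]1[C@H:9](C#N)[C@H:3](C#N)[CH2:1][N:2]1C` is a pyrrolidine, a five-membered ring of N2, C1, C3, C9 and C5 closed by the two new bonds. It has no formal charge, N2 is a ring nitrogen that keeps its methyl group, and C5, C3 and C9 are stereocentres as drawn. Geometries from B3LYP-D3(BJ)/def2-SVP; on them electronic energies in the gas phase, barriers from the complex of the two partners. This step's numbers are for its exo transition state, which lies above the endo one. A complex of the two molecules lies 5.8 kcal/mol below them at M06-2X/def2-TZVP, and the saddle point 2.2 kcal/mol below them: counted from the separated molecules the barrier would be negative, so the barriers here count from the complex. The barrier of this step: 3.6 kcal/mol at M06-2X/def2-TZVP; 3.6 kcal/mol at ωB97M-V/def2-TZVP; the move, 0.0 kcal/mol. Eight of ten of the 308 steps of its class computed alike show a move between -0.6 kcal/mol and +0.2 kcal/mol, with a median of -0.3 kcal/mol: this step lies inside that span. Between M06-2X/def2-TZVP and ωB97M-V/def2-TZVP the class's median move is small, -0.3 kcal/mol: on a next step of this class computed alike it is the allowance that counts: 0.5 kcal/mol around the barrier at M06-2X/def2-TZVP with the median added, as in eight of ten or more of these steps. For this step the sum is 3.3 kcal/mol and the barrier at ωB97M-V/def2-TZVP 3.6 kcal/mol: 0.3 kcal/mol apart, within the allowance; with nothing added the two barriers lie 0.0 kcal/mol apart; this step is one of the 308 steps counted.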